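Student: How high is the barrier for this proton relay, and where do the two moving hydrogens sit at the transition state?

Tutor: Let us begin with what the forecaster could see, and what it could not. It had the drawn structures, the bonds that change and the question; it had no number from the calculation. Look at the same drawing: `Cc1ccc2snc(NC(=O)[C@@H](C)[N@H+:8](C3CCCCC3)[C@:11](Oc3ccccc3)(OC(C)(C)C)[O-:3])c2c1.c1cc[c:7](=[O:6])[nH:10]c1>>O([C@:11](OC(C)(C)C)([N:8](C1CCCCC1)[C@H](C)C(Nc1c2c(sn1)ccc(C)c2)=O)[OH:3])c1ccccc1.c1ccc[n:10][c:7]1[OH:6]`

The step is a proton relay via 2-pyridone that turns a zwitterionic tetrahedral adduct into the neutral form.

Read the left side first. The substrate carries a positive charge on N8, which bears H8, and a negative charge on O3, which is attached to C11. C11 also bears a phenoxy group and a tert-butoxy group. The pyridone has H10 on its ring nitrogen N10, and O6 is doubly bonded to C7. On the right side the former H8 is attached to O6 and the former H10 to O3, and neither N8 nor N10 carries a hydrogen. Two bonds form, O3-H10 and H8-O6, and two break, N8-H8 and N10-H10.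

The forecaster judged O3 to be the strongest base present. It reasoned that the pyridone nitrogen would give up H10 readily to so basic an oxygen. It also thought the proton on N8 quite acidic. The ring formed at the saddle point should allow nearly linear transfers of both hydrogens. The barrier should come mostly from reorganising the two partners and from giving up the amide-like arrangement of the pyridone. The forecaster pictured one concerted event with the two transfers out of balance. It reasoned that the pull of O3 on H10 would build negative charge on the pyridone, and that this charge would let O6 take H8. H10 should therefore sit close to O3 at the transition state. H8 should lie between N8 and O6, at a longer distance from O6, like a strongly shared proton.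

Now to the calculation. The source of both geometries and energies is OrbMol v2, which is a neural network potential. Barriers start from the starting minimum, as gas-phase electronic energy; in that minimum the molecules lie together as one complex.

The step comes with a 0.9 kcal/mol reaction energy, between the two end minima, with the products still together as one complex. The climb comes out as a barrier of 7.0 kcal/mol. The blind guess of 3.5 kcal/mol for the barrier came out 3.5 kcal/mol too low. A single conformer and arrangement of the partners was followed, and a lower one is not ruled out.

Next, the bonds that break. The reactant has N8-H8 of length 1.04 Å at the path's reactant end and N10-H10 at 1.04 Å at the path's reactant end. N10-H10 in the transition state, 1.51 Å, is longer than N8-H8, 1.18 Å.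

GFN2-xTB yielded the Wiberg bond orders. The same two bonds show N8-H8 with a bond order of 0.56 at the saddle and N10-H10 with a bond order of 0.21. The bonds that form show O3-H10 with a bond order of 0.64 and H8-O6 with a bond order of 0.31. The two carbon-oxygen bonds at the reacting oxygens have C11-O3 with a bond order of 1.09 and O6-C7 with a bond order of 1.33.

That leaves the lengths of the two new bonds. The product has an O3-H10 length of 1.00 Å at the path's product end and H8-O6 at 1.00 Å at the end of the path. On the O3 side, the saddle point has O3-H10 measuring 1.06 Å in the transition structure. The guess of 1.12 Å for O3-H10 proved 0.06 Å too long. On the O6 side, the same structure has H8-O6 of length 1.35 Å at the saddle. The forecast of 1.32 Å for H8-O6 came out 0.03 Å too short. The potential was built to copy ωB97M-V in def2-TZVPD. To match DFT on like steps, the energy of the saddle point was lowered by three tenths of a kcal/mol. Electronic energies hold no zero-point energy, and a hydrogen moves in this step.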